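`C/[N+:2]([CH2-:8])=[CH:4]/C#N.C1CC1[C:5]#[CH:6]`

Two bonds to make and none to break: C4-C6 and C8-C5 form in `C/[N+:2]([CH2-:8])=[CH:4]/C#N.C1CC1[C:5]#[CH:6]>>C[N:2]1[CH2:8][C:5](C2CC2)=[CH:6][C@@H:4]1C#N`. As drawn, from left to right, this step is a 1,3-dipolar cycloaddition of an azomethine ylide to an alkyne.

The ylide is `[CH2-:8]/[N+:2](C)=[CH:4]\C#N`. Its N2 carries a formal plus charge, a methyl group, a double bond to C4 and a single bond to C8. C8 is a methylene end with a formal minus charge, and C4 has one hydrogen and the cyano group. The alkyne is `[CH:6]#[C:5]C1CC1`, with C5 triple-bonded to C6; C5 bears the cyclopropyl group and C6 a hydrogen. The pairing as drawn puts the methylene end onto the carbon with the cyclopropyl group, and the carbon with the cyano group onto the alkyne carbon with the hydrogen. The product is `C[N:2]1[CH2:8][C:5](C2CC2)=[CH:6][C@@H:4]1C#N`, a five-membered ring of N2, C8, C5, C6 and C4. C6-C5 is drawn double in this ring, against triple in the alkyne. N2 and C8 carry no formal charge in the product, and the bond from N2 to C4 is drawn single. C4 is a stereocentre here, bearing N2, C6, the cyano group and a hydrogen.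

No structure was relaxed in a solvent model: each such model acts on the gas-phase geometries as they are; all barriers rest on electronic energies from B3LYP-D3(BJ)/def2-SVP; barriers are heights above the separated molecules. The barrier of this step is 2.7 kcal/mol in the gas phase, 4.4 kcal/mol in a conductor-like polarizable continuum model of toluene; the shift with the change of medium is +1.7 kcal/mol. In the class as counted, 142 steps, a median shift of +1.4 kcal/mol is found, and a span of +1.0 kcal/mol to +1.7 kcal/mol for eight of ten; this step belongs to those counted and lies at the upper edge of that span. For a further step that belongs to this class, the barrier in the conductor-like model of toluene is estimated as the one in the gas phase plus 1.4 kcal/mol; the margin on that is 0.4 kcal/mol (so far does the span reach from its median); the margin takes up the spread of the shift: how near a continuum model comes to a real solvent is another matter. With this step's own numbers the rule reads 2.7 kcal/mol plus 1.4 kcal/mol, or 4.1 kcal/mol; the calculation in the conductor-like model of toluene gives 4.4 kcal/mol; the gap, 0.3 kcal/mol, lies inside the margin; with nothing added the gap would be 1.7 kcal/mol.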